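The question is which bonds change in `C=C[C:3]([CH:7]=[CH2:2])=[O:1].C[C:8]1=[CH:5]C1>>C=C[C:3]1=[CH:7][CH2:2][C@H:5]2C[C@@:8]2(C)[O:1]1`, and how high its barrier comes out.

In `C=C[C:3](=[O:1])[CH:7]=[CH2:2]`, a ketone, the carbonyl carbon C3 bears the oxygen O1 and two vinyl groups; in the labelled vinyl group, C7 is attached to C3 and C2 is the methylene end. In `C[C:8]1=[CH:5]C1`, a cyclopropene, the ring double bond joins C8, which bears a methyl group, to C5, which bears one hydrogen; the third ring atom is an unlabelled methylene carbon bonded to both. The step drawn here, read from left to right, is a hetero-Diels-Alder reaction of a heterodiene with an alkene.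

The heterodiene is the chain O1, C3, C7, C2, and the alkene is the ring double bond between C5 and C8. The two ends of the chain meet the two ends of the alkene: C2-C5 forms between the methylene end and the hydrogen-bearing ring carbon, and O1-C8 forms between the oxygen and the methyl-bearing ring carbon. Within the chain, C3-O1 drops to a single bond, C7-C3 rises to a double bond and C2-C7 drops to a single bond. In the cyclopropene, C5-C8 drops to a single bond. At the transition state the reacting atoms form a ring of six atoms, and its shape is endo.

The product `C=C[C:3]1=[CH:7][CH2:2][C@H:5]2C[C@@:8]2(C)[O:1]1` holds a new six-membered ring of O1, C3, C7, C2, C5 and C8, which shares the bond C5-C8 with the three-membered ring. C8 now bears O1 as well as its methyl group, C5 bears C2 as well as its hydrogen, and C3 bears O1, the second vinyl group and the new double bond to C7.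

Gas phase, electronic energies, barriers from the separated molecules; the geometries come from B3LYP-D3(BJ)/def2-SVP. At B3LYP-D3(BJ)/def2-SVP this step's barrier is 3.4 kcal/mol, at B3LYP-D3(BJ)/def2-TZVP 6.6 kcal/mol: a move by +3.2 kcal/mol. Of its class 153 steps are computed alike: for them that move has a median of +3.8 kcal/mol, and eight of ten lie between +3.0 kcal/mol and +4.5 kcal/mol: this step lies inside that span. The barrier at B3LYP-D3(BJ)/def2-SVP with the class's median added came within 0.8 kcal/mol of the barrier at B3LYP-D3(BJ)/def2-TZVP in eight of ten or more of these steps: allow for as much on a next step of the class. This step's own sum, 7.2 kcal/mol, misses its barrier at B3LYP-D3(BJ)/def2-TZVP by 0.6 kcal/mol: within the allowance; without the median added the miss is 3.2 kcal/mol; this step is itself among the 153 steps counted.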